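The methyl member: `CO[c:8]1[cH:4][cH:7]o[cH:2]1.C[CH:3]=[O:6]>>CO[C:8]1=[CH:4][C@H:7]2O[C@@H:2]1[C@@H:3](C)[O:6]2`. The trifluoromethyl member: `CO[c:8]1[cH:4][cH:7]o[cH:2]1.FC(F)(F)[CH:3]=[O:6]>>CO[C:8]1=[CH:4][C@@H:7]2O[C@H:2]1[C@H:3](C(F)(F)F)[O:6]2`.

The two reactions shown share their class: either one, taken from left to right as drawn, is a hetero-Diels-Alder reaction of a diene with a heterodienophile.

One change separates the two: a methyl group on C3 in the methyl member, a trifluoromethyl group on C3 in the trifluoromethyl member. Left-hand side of each: two separate molecules. One is a furan with a methoxy group on C8, its ring running C2, C8, C4, C7 and the ring oxygen. The other is an aldehyde, with its carbon-oxygen double bond between C3 and O6. Right-hand side of each: one bridged bicyclic molecule, with C2 and C7 as bridgeheads. Three bridges link them: the ring oxygen, the pair C8 and C4, and the pair C3 and O6.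

Same bond changes in both members. Two bonds are new on the right: C2-C3 and C7-O6. No bond is gone outright. C3-O6 drops to a single bond. With the furan drawn with alternating double bonds, C2-C8 and C4-C7 each drop to a single bond, and C8-C4 rises to a double bond.

The changed group sits on C3 on both sides, so directly on an atom whose bonds change. On the left, C3 is the aldehyde carbon; on the right, it is a ring carbon bonded to C2 and O6.

The reaction energies compared are electronic ones, for the gas phase; reaction energies are ranked with their signs, the more negative being the lower, and not ranked at 1.0 kcal/mol or less apart; a reaction energy is, for both members, the difference between the separate, relaxed molecules of the two sides, left-hand side subtracted from right-hand side; the same structures, those optimised at B3LYP-D3(BJ)/def2-SVP, are used at both levels.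

At B3LYP-D3(BJ)/def2-SVP, 0.6 kcal/mol is computed as the reaction energy of the methyl member, -8.8 kcal/mol as that of the trifluoromethyl member; the two differ by 9.4 kcal/mol, with the trifluoromethyl member the lower.

The reaction energies at B3LYP-D3(BJ)/def2-TZVP are 4.7 kcal/mol (the methyl member) and -3.0 kcal/mol (the trifluoromethyl member): a difference of 7.7 kcal/mol, and the trifluoromethyl member lies lower.

Run the trifluoromethyl member's reaction forwards and the methyl member's backwards, on paper: the energy of that exchange is the trifluoromethyl member's reaction energy less the methyl member's.

On going from B3LYP-D3(BJ)/def2-SVP to B3LYP-D3(BJ)/def2-TZVP the reaction energy of the methyl member shifts by +4.1 kcal/mol, the one of the trifluoromethyl member by +5.8 kcal/mol; with its sign, the difference is -9.4 kcal/mol before and -7.7 kcal/mol after the change, 1.7 kcal/mol apart.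

For this class the count runs over 527 pairs, which draw on 530 reactions: a reaction energy shifts by 6.7 kcal/mol in the median, a difference by 0.4 kcal/mol (sizes only); eight in ten differences change by 1.0 kcal/mol at most; a lower member can be named at B3LYP-D3(BJ)/def2-SVP in 381 pairs: at B3LYP-D3(BJ)/def2-TZVP the same member is lower in 360, the other in 2, and the call is too close in 19; this pair was itself counted.

For a pair of the class that was not counted, the difference at B3LYP-D3(BJ)/def2-SVP serves as the estimate at B3LYP-D3(BJ)/def2-TZVP, to within 1.0 kcal/mol eight times out of ten; of the 381 ranked pairs the ranking survives in 360; the 0.4 kcal/mol of a difference compares with 6.7 kcal/mol for a reaction energy on its own: at least double; the accuracy of either level is not what these counts test.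

Carried over unchanged, this pair's difference would be off by 1.7 kcal/mol, outside the 1.0 kcal/mol allowed; at B3LYP-D3(BJ)/def2-SVP as at B3LYP-D3(BJ)/def2-TZVP, the lower reaction energy belongs to the trifluoromethyl member.

How often such an estimate holds was counted on some computed cases of the class; for further cases it may hold less often.

On the same geometries the more reliable ωB97M-V/def2-TZVP gives reaction energies of -3.8 kcal/mol for the methyl member and -12.2 kcal/mol for the trifluoromethyl member. In electronic energy the step for the methyl member is therefore downhill, not uphill.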